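Here is the problem as it is set. We take `[C-:2]#[O+:9].C[N:1](C)[C:8](=O)O>>C[N:1](C)[C:2](=[O:9])[C:8](=O)O`, in which carbon monoxide `[C-:2]#[O+:9]` meets the carbamic acid `C[N:1](C)[C:8](=O)O` and gives the single product `C[N:1](C)[C:2](=[O:9])[C:8](=O)O`. How high is the barrier, and how long are C2-C8, N1-C2 and N1-C8 at the transition state? The RGD1 data set reports no path followed from this saddle point at a DFT level; it assigned the saddle point to this reaction with a trained classifier. The saddle point and the energies are the set's: electronic energies at B3LYP-D3/TZVP in the gas phase, each side as the set optimised it, each molecule on its own. Ours, at B3LYP-D3(BJ)/def2-SVP on the set's geometries, are the bond orders (Wiberg, IAO basis) and the IAO charges.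

We begin at the drawn structures. In the reactant N1 carries two methyl groups and the carboxyl carbon C8. In the product C2 sits between them. So C2-C8 forms, N1-C2 forms and N1-C8 breaks, and the three reacting atoms make a ring of three atoms at the saddle point.

What would one guess from that alone? The forecaster reasoned that nothing activates the step. It thought that carbon monoxide is very stable and reacts weakly either as nucleophile or as electrophile. The forecaster argued that conjugation of the nitrogen lone pair into the carboxyl group strengthens the bond to be broken, and that this conjugation has to be given up. It expected the product to lie close to the reactants, so that there would be no driving force to help, and it expected a costly insertion. For the geometry, the forecaster pictured the carboxyl group in flight between nitrogen and the incoming carbon. The breaking bond should then be strongly stretched, and the new carbon-carbon bond should be only partly formed.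

Now we ask how high the climb is. The calculation finds a 60.4 kcal/mol barrier above the separate reactants. On the height: the blind forecast of 85.0 kcal/mol for the barrier lies 24.6 kcal/mol over the calculated value. Between the two sides we have a -3.7 kcal/mol reaction energy. For the way back the set has a reverse barrier above the product that comes to 64.1 kcal/mol.

Next we ask what the three-membered ring looks like. The optimised saddle point has 1.58 Å for C2-C8 and 1.80 Å for N1-C2 and 1.62 Å for N1-C8 at the transition state. The forecast of 1.95 Å for C2-C8 is 0.37 Å longer than the calculated value. As for the bond that breaks, the forecast of 2.10 Å for N1-C8 is 0.48 Å longer than the calculated value.

How far has each bond come in bond order? For the new bonds, C2-C8 has made 87% of its change in bond order, and N1-C2 has made 43% of its change in bond order. For the old one, N1-C8 has made 44% of its change in bond order.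

Answer: a barrier of 60.4 kcal/mol above the separate reactants at B3LYP-D3/TZVP; C2-C8 at 1.58 Å and N1-C2 at 1.80 Å and N1-C8 at 1.62 Å at the transition state.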